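Take the step as drawn, and start with the groups at its reacting atoms: `CC(=O)[N-:4][N+:5](C)=[CH2:8].C/[CH:2]=[CH:6]/[N+](=O)[O-]>>CC(=O)[N:4]1[N:5](C)[CH2:8][C@H:2](C)[C@H:6]1[N+](=O)[O-]`. The step drawn here, read from left to right, is a 1,3-dipolar cycloaddition of an azomethine imine to an alkene.

You have two separate molecules on the left. What sits at N4 in the first of them? An acetyl group, and N4 carries the negative formal charge. Its neighbour N5 carries a methyl group and the positive formal charge, and N5 is double-bonded to C8, a methylene end.

And the second molecule? It is an alkene with a different group at each end: C2 bears a methyl group, C6 bears a nitro group, and the two groups stand trans across the C2-C6 double bond.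

Which atoms join up? The methylene end C8 bonds to the methyl-bearing C2, and the negatively charged N4 bonds to the nitro-bearing C6. Two bonds form, C8-C2 and N4-C6.

What happens to the double bonds? C8-N5 drops to a single bond, and C2-C6 drops to a single bond.

Now look at the right side, where you find one molecule. It contains a five-membered ring of N4, N5, C8, C2 and C6. Neither N4 nor N5 bears a formal charge there, and C2 and C6 are both drawn as stereocentres with a defined configuration.

The level is B3LYP-D3(BJ)/def2-SVP in the gas phase, for geometries and harmonic frequencies too; for both reaction energies the reactant side's energy is taken off the product side's: a difference between the separate, relaxed molecules of the two sides; throughout this class two molecules become one; free energies are for ideal gases at 298.15 K, each species at 1 atm. The correction of this step is +19.0 kcal/mol: its reaction energy is -45.5 kcal/mol in electronic energy and -26.5 kcal/mol in free energy. +15.5 kcal/mol is the entropy term by itself: two freely moving molecules have become one, which trades translation and rotation for vibration; zero-point energy and thermal enthalpy make up the other +3.5 kcal/mol of the correction. For the 22,021 computed steps of whatever class in which two molecules become one, the largest with 28 non-hydrogen atoms, the middle one of the corrections is +18.1 kcal/mol; four in five stay between +16.1 kcal/mol and +19.7 kcal/mol; without a class to go by, the estimate is the electronic reaction energy plus 18.1 kcal/mol, give or take 2.0 kcal/mol. That margin comes from the classes counted, most of them cycloadditions, and does not hold for every class: many steps that join two molecules add only about 15 kcal/mol. In this one class 238 steps are counted: median correction +18.7 kcal/mol, four fifths of them between +17.7 kcal/mol and +19.7 kcal/mol; the step told here stands inside that range. Knowing the class sharpens the estimate: add 18.7 kcal/mol to the electronic reaction energy of a further step to reach the one in free energy, margin 1.0 kcal/mol, as far as that range reaches from the median; it is the correction's spread that the margin measures: how accurate the reaction energy is at this level is another matter. For this step the count of molecules alone leads to -27.4 kcal/mol, the calculation to -26.5 kcal/mol: a gap of 0.9 kcal/mol, inside the count's margin of 2.0 kcal/mol. With the class's median instead, -45.5 kcal/mol plus 18.7 kcal/mol makes -26.8 kcal/mol, 0.3 kcal/mol away from the computed -26.5 kcal/mol, inside the class's margin of 1.0 kcal/mol; on this step the class's rule is the closer of the two.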